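The task is to follow the reaction `CC[C:7]#[N+:8][N-:1]C.CCOC(=O)[C:6]#[CH:2]>>CCOC(=O)[c:6]1[n:1](C)[n:8][c:7](CC)[cH:2]1` along its path and to state which bonds change, where the transition state lies and how the new bonds are ordered.

Two bonds have to be made, C7-C2 and N1-C6, and no bond has to be broken. In the nitrile imine `CC[C:7]#[N+:8][N-:1]C`, C7 carries the ethyl group and is triply bonded to N8, which bears the formal positive charge; N8 is joined to N1, which bears the formal negative charge and the methyl group. In the alkyne `[CH:2]#[C:6]C(=O)OCC`, C2 is the terminal carbon with its hydrogen, and C6 carries the ester group. The new bonds therefore join the ethyl-bearing carbon to the terminal alkyne carbon, and the methyl-bearing nitrogen to the ester-bearing carbon. Each of the four atoms C7, C2, N1 and C6 gains one new bonding partner. The product `CCOC(=O)[c:6]1[cH:2][c:7](CC)[n:8][n:1]1C` is a five-membered ring with its two nitrogens side by side, and the ester group stands on the ring carbon next to the methyl-bearing nitrogen. N8 lies in the ring between N1 and C7. Both C7-N8 and C2-C6 are drawn as triple bonds on the left and as ring bonds on the right.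

The step drawn here, read from left to right, is a 1,3-dipolar cycloaddition of a nitrile imine to an alkyne. The path has a single stage.

What follows is electronic energy at B3LYP-D3(BJ)/def2-SVP in the gas phase, with each barrier counted from the complex of the two partners, wherever nothing else is named. By bond order is meant the Wiberg bond order in the IAO basis, by charge the IAO charge.

Where does the transition state lie? The transition state is reached at 14% of the stretch of the path in which the bonds change. The pairs to watch there are C7 with C2 and N1 with C6: once 14% of the stretch of the path in which the bonds change lies behind, the electronic energy at B3LYP-D3(BJ)/def2-SVP in the gas phase has come to 4.2 kcal/mol above the complex of the two partners; C7-C2 measures 2.26 Å (bond order 0.25), N1-C6 measures 2.68 Å (0.11). How high is the barrier? The calculation gives a barrier of 4.2 kcal/mol at B3LYP-D3(BJ)/def2-SVP in the gas phase, in electronic energy, above the complex of the two partners. Beside it stands a barrier of 6.8 kcal/mol at ωB97M-V/def2-TZVP//B3LYP-D3(BJ)/def2-SVP in the gas phase, in electronic energy, above the complex of the two partners. How far have the two forming bonds come at the transition state? The two forming bonds have made 13% of their change in bond order at the transition state, on average: by that measure (under 40% early, over 60% late) it is early; where it lies on the way, in per cent of the stretch, is another measure.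

Do C7-C2 and N1-C6 change together or one after the other? Along the path C7-C2 changes before N1-C6. C7-C2 is half changed at 36% of the stretch of the path in which the bonds change, and N1-C6 is half changed at 60% of that stretch.

Now take C7-C2 and N1-C6 once more: once 100% of the stretch of the path in which the bonds change lies behind, the electronic energy at B3LYP-D3(BJ)/def2-SVP in the gas phase has come to 89.2 kcal/mol below the complex of the two partners; C7-C2 measures 1.44 Å (bond order 1.27), N1-C6 measures 1.38 Å (1.20).

From the point at 100% of that stretch the energy has 22.9 kcal/mol yet to fall to the minimum at the product end of the path. The step comes out with a reaction energy of -112.1 kcal/mol at B3LYP-D3(BJ)/def2-SVP in the gas phase, in electronic energy, between the minima at the two ends of the path.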